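Groups first, in `C[C:2]#[CH:6].COC(OC)[S:4][OH:1]>>COC(OC)[S@@:4]([C:2](C)=[CH2:6])=[O:1]`: the alkyne has a methyl group on C2 and its one hydrogen on C6. In the other molecule S4 carries a dimethoxymethyl group, whose central carbon has two methoxy groups and one hydrogen, and it carries O1, which holds H1. The step drawn here, read from left to right, is a syn addition of a sulfenic acid to an alkyne over five centres, giving the vinyl sulfoxide. Two bonds form and one breaks. O1-H1 breaks and H1 ends up on the hydrogen-bearing end of the alkyne, where C6-H1 forms. The sulfur goes to the other end, the methyl-bearing carbon: C2-S4 forms. Between those two carbons, C6-C2 is drawn triple in the alkyne and double in the product. In the product S4 is a stereocentre as drawn, with the dimethoxymethyl group, C2 and a doubly bound O1 around it; C2 bears the methyl group and S4; C6 is a methylene end with two hydrogens, the former H1 among them. Both barriers start from the separated molecules; B3LYP-D3(BJ)/def2-SVP, gas phase, is the level of geometries, harmonic frequencies and energies alike; in this class two molecules meet at the saddle point. The zero-point energy is the vibrational energy left at absolute zero; the saddle point's share less the starting point's is added to the electronic barrier. For this step the calculation gives 8.0 kcal/mol in electronic energy and 6.4 kcal/mol with zero-point energy: its correction is -1.6 kcal/mol. With 338 of the class's steps counted the median correction is -1.3 kcal/mol; four in five range from -1.6 kcal/mol to -0.7 kcal/mol; the step told here lies at the lower end of that range. A margin of 0.6 kcal/mol around the electronic barrier less 1.3 kcal/mol took in at least four in five of these steps: keep it for a further step. Applied here the rule yields 6.7 kcal/mol, the calculation 6.4 kcal/mol; that leaves 0.3 kcal/mol, which is inside the margin. This step's electronic barrier is better taken from ωB97M-V/def2-TZVP, which on the same geometries gives 15.6 kcal/mol.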